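The question is how the step `FC(F)[CH2:6][OH:4].c1csc([CH:9]=[O:7])c1>>FC(F)[CH:6]=[O:4].c1csc([CH2:9][OH:7])c1` runs along its path and how high its barrier stands.

In the alcohol `[OH:4][CH2:6]C(F)F`, C6 carries H6, the hydroxyl oxygen O4 and a difluoromethyl group, and O4 carries H4. In the aldehyde `[O:7]=[CH:9]c1cccs1`, C9 carries the carbonyl oxygen O7 and sits on a thiophene ring, at the ring carbon next to sulfur. Two bonds form, H6-C9 and H4-O7, and two break, H6-C6 and O4-H4. C6-O4 rises to a double bond and C9-O7 drops to a single bond. The step drawn here, read from left to right, is an uncatalysed transfer of two hydrogens from an alcohol to a carbonyl group.

The forecaster reasoned that the difluoromethyl group would make H6 a poor hydride donor. The forecaster expected the step to cost the conjugation between the thiophene ring and C9. Both effects should make the step endothermic, and they should push the transition state late. The forecaster reasoned that H6 would leave C6 as a hydride with no acid or metal to help, and that the thermochemistry would add to the barrier. The forecaster expected H4 to move first because that motion should be cheap. That motion should build alkoxide character on O4, and this should push H6 across to C9. The forecaster concluded that H4-O7 would change before H6-C9, through one saddle point in two stages.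

Here the level is B3LYP-D3(BJ)/def2-SVP in the gas phase, energies are told in electronic energy and a barrier is measured from the complex of the two partners, save where something else is named. By bond order is meant the Wiberg bond order in the IAO basis.

The atoms to watch are H6 and H4. Once 7% of the stretch of the path in which the bonds change lies behind, the electronic energy at B3LYP-D3(BJ)/def2-SVP in the gas phase has come to 16.4 kcal/mol above the complex of the two partners; H6-C9 measures 1.81 Å (bond order 0.06), H4-O7 measures 1.56 Å (0.13), H6-C6 measures 1.10 Å (0.86), O4-H4 measures 0.98 Å (0.74).

Where does the transition state lie? 49% of the stretch of the path in which the bonds change lies before the transition state. What do the bonds to H6 and H4 look like there? Once 49% of the stretch of the path in which the bonds change lies behind, the electronic energy at B3LYP-D3(BJ)/def2-SVP in the gas phase has come to 38.0 kcal/mol above the complex of the two partners; H6-C9 measures 1.36 Å (bond order 0.44), H4-O7 measures 1.11 Å (0.54), H6-C6 measures 1.33 Å (0.47), O4-H4 measures 1.31 Å (0.33).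

How high is the barrier? The calculation gives a barrier of 41.6 kcal/mol in electronic energy above the complex of the two partners at ωB97M-V/def2-TZVP//B3LYP-D3(BJ)/def2-SVP in the gas phase. The path itself has a barrier of 38.0 kcal/mol in electronic energy above the complex of the two partners at B3LYP-D3(BJ)/def2-SVP in the gas phase. The blind forecast of 40.0 kcal/mol for the barrier in electronic energy above the complex of the two partners at B3LYP-D3(BJ)/def2-SVP in the gas phase lies 2.0 kcal/mol over the calculated value and counts as a hit.

In what sequence do the bonds to H4 and H6 change? H4-O7 has made half of its change by 44% of the stretch of the path in which the bonds change, and H6-C9 has made half of its change by 50% of that stretch. The blind forecast that H4-O7 would change before H6-C9 along the path has the numbers leaning in its favour: they put H4-O7 ahead, though not by enough on every measure for a firm call. At the transition state, H4-O7 and O4-H4 are about equally far along, and H6-C6 and H6-C9 are about equally far along at the transition state.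

For the place of the saddle point, the blind forecast that the transition state would be late does not hold: judged by how far the bond changes have come at the transition state, 56% on average (under 40% early, over 60% late), the transition state is central; the per cent of the stretch says where it lies on the way, which is another measure. The blind forecast that the path would run in two stages does not hold: the path runs in one stage.

The bonds to read next are H6-C6 and O4-H4. Once 96% of the stretch of the path in which the bonds change lies behind, the electronic energy at B3LYP-D3(BJ)/def2-SVP in the gas phase has come to 25.3 kcal/mol above the complex of the two partners; H6-C9 measures 1.12 Å (bond order 0.86), H4-O7 measures 0.98 Å (0.78), H6-C6 measures 1.90 Å (0.06), O4-H4 measures 1.69 Å (0.09). The point at 96% of that stretch is not the path's end: its energy stands 10.4 kcal/mol above the minimum at the product end of the path. The step has a reaction energy of 14.9 kcal/mol in electronic energy between the minima at the two ends of the path at B3LYP-D3(BJ)/def2-SVP in the gas phase.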